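Read the step as drawn, `C[C@@H:3]1[CH:6]=[C:2](c2ccccn2)[CH2:7][S:8]1(=O)=O>>C/[CH:3]=[CH:6]/[C:2](c1ccccn1)=[CH2:7].O=[S:8]=O`, and ask what sits on the reacting atoms. C3 carries a methyl group and one hydrogen. C2 carries a pyridyl ring, attached through the ring carbon next to nitrogen. C6 carries one hydrogen, C7 is a bare methylene, and S8 bears two oxygens and closes the ring between C3 and C7.

As drawn, from left to right, this step is a cheletropic loss of sulfur dioxide from a 3-sulfolene to a diene.

What must change can be read from the drawing. C3-S8 and C7-S8 break. C3-C6 rises to a double bond, C2-C7 rises to a double bond, and C6-C2 drops to a single bond.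

How hard should that be, and should it pay? The forecaster expected a barrier calling for heating but below bond homolysis. It reasoned that the pyridyl group should lower that barrier somewhat relative to the parent ring. The forecaster reasoned that two weak carbon-sulfur bonds would be traded for a strong pi bond and a very stable sulfur dioxide molecule. It expected the conjugating pyridyl group and the methyl group to leave the reaction releasing energy.

Before any number can answer this, which energy is meant, and counted from where? What follows is electronic energy at ωB97M-V/def2-TZVP on geometries from B3LYP-D3(BJ)/def2-SVP in the gas phase wherever nothing else is named, with each barrier counted from the reactant at its lowest located minimum. How high, then, is the saddle point? The climb to it comes out as a barrier of 33.6 kcal/mol in electronic energy above the reactant at its lowest located minimum at ωB97M-V/def2-TZVP//B3LYP-D3(BJ)/def2-SVP in the gas phase. The blind forecast of 33.0 kcal/mol for the barrier in electronic energy above the reactant at its lowest located minimum at ωB97M-V/def2-TZVP//B3LYP-D3(BJ)/def2-SVP in the gas phase came out 0.6 kcal/mol too low, which counts as a hit.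

Is that number tied to one method? The same structures can be put to other levels. With the saddle point and the minima on both sides kept as optimised at B3LYP-D3(BJ)/def2-SVP, the barrier in electronic energy above the reactant at its lowest located minimum in the gas phase comes to 19.8 kcal/mol at B3LYP-D3(BJ)/def2-SVP, 30.6 kcal/mol at M06-2X/6-31G(d), 31.7 kcal/mol at M06-2X/def2-TZVP, 28.8 kcal/mol at ωB97X-D/6-311+G(d,p) and 33.6 kcal/mol at ωB97M-V/def2-TZVP. How far does each stand from the level that made the geometries? Set against B3LYP-D3(BJ)/def2-SVP, M06-2X/6-31G(d)//B3LYP-D3(BJ)/def2-SVP raises the barrier, counted from the reactant at its lowest located minimum, by 10.9 kcal/mol, both in electronic energy in the gas phase. With the basis set changed, set against B3LYP-D3(BJ)/def2-SVP, M06-2X/def2-TZVP//B3LYP-D3(BJ)/def2-SVP raises the barrier, counted from the reactant at its lowest located minimum, by 11.9 kcal/mol, both in electronic energy in the gas phase. Turning to the remaining functional, set against B3LYP-D3(BJ)/def2-SVP, ωB97X-D/6-311+G(d,p)//B3LYP-D3(BJ)/def2-SVP raises the barrier, counted from the reactant at its lowest located minimum, by 9.0 kcal/mol, both in electronic energy in the gas phase.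

And where does the step lead? The path carries a 15.6 kcal/mol reaction energy in electronic energy between the minima at the two ends of the path at ωB97M-V/def2-TZVP//B3LYP-D3(BJ)/def2-SVP in the gas phase. The same path also has a 3.4 kcal/mol reaction energy in electronic energy between the minima at the two ends of the path at B3LYP-D3(BJ)/def2-SVP in the gas phase. The calculation adds a 20.8 kcal/mol reaction energy in electronic energy between the separate, relaxed molecules of the two sides at ωB97M-V/def2-TZVP//B3LYP-D3(BJ)/def2-SVP in the gas phase. As for the energy of the reaction, the blind forecast of -6.0 kcal/mol for the reaction energy in electronic energy between the separate, relaxed molecules of the two sides at ωB97M-V/def2-TZVP//B3LYP-D3(BJ)/def2-SVP in the gas phase came out 26.8 kcal/mol too low.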